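`[CH2:6]=[NH+:8][CH2-:3].COC(OC)/[CH:2]=[CH:7]/C`

The ring in which the bonds change has five atoms, C6, N8, C3, C2 and C7, and the two partners of `[CH2:6]=[NH+:8][CH2-:3].COC(OC)/[CH:2]=[CH:7]/C>>COC(OC)[C@@H:2]1[CH2:3][NH:8][CH2:6][C@H:7]1C` bring them in. The step drawn here, read from left to right, is a 1,3-dipolar cycloaddition of an azomethine ylide to an alkene.

Read the left partner atom by atom. C6 is a methylene end, joined by a double bond to N8, which carries a positive formal charge and one hydrogen. N8 is joined by a single bond to C3, the other methylene end, which carries a negative formal charge. The whole partner is neutral.

In the right partner, C2 and C7 are joined by a double bond. C7 carries a methyl group and a hydrogen. C2 carries a hydrogen and a carbon with two methoxy groups on it, and that carbon stays outside the ring.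

On the product side C6 is bonded to C7 and C3 to C2, so the ring closes through N8, which ends up neutral and keeps its hydrogen. C6-C7 and C3-C2 are the two new bonds. C6-N8 drops to a single bond, and so does C7-C2. The transition state is exo, with the methyl group as the reference group.

Two conventions apply from here on. Unless something else is named, barriers are counted from the complex of the two partners and given in electronic energy, in the gas phase, at B3LYP-D3(BJ)/def2-SVP. In the same way, by bond order is meant the Wiberg bond order in the IAO basis.

Where on the path does the transition state lie? The transition state lies at 30% of the stretch of the path in which the bonds change. The atoms to look at there are the pairs C6 and C7, C3 and C2. The point at 30% of the stretch of the path in which the bonds change has an electronic energy at B3LYP-D3(BJ)/def2-SVP in the gas phase of 2.4 kcal/mol above the complex of the two partners, with 2.54 Å for C6-C7 (bond order 0.23), 2.49 Å for C3-C2 (0.22).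

How high is that saddle point? The calculation finds a barrier that comes to 2.4 kcal/mol above the complex of the two partners, in electronic energy at B3LYP-D3(BJ)/def2-SVP in the gas phase, and beside it stands a barrier that comes to 3.4 kcal/mol above the complex of the two partners, in electronic energy at ωB97M-V/def2-TZVP//B3LYP-D3(BJ)/def2-SVP in the gas phase.

How far have the forming bonds come at this place? At the transition state the two forming bonds stand, on average, at 20% of their change in bond order; under 40% counts as early and over 60% as late, so it is early; the per cent of the stretch measures something else, the place on the way.

Which of C6-C7 and C3-C2 has come further there? C6-C7 and C3-C2 are about equally far along at the transition state.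

And along the path, do C6-C7 and C3-C2 change together or one after the other? Along the path C6-C7 and C3-C2 change together. Along the path the bonds change in one stage. C6-C7 has made half of its change by 53% of the stretch of the path in which the bonds change, and C3-C2 has made half of its change by 53% of that stretch.

What stands at C6-C7 and C3-C2 toward the product side of the stretch? The point at 97% of the stretch of the path in which the bonds change has an electronic energy at B3LYP-D3(BJ)/def2-SVP in the gas phase of 48.5 kcal/mol below the complex of the two partners, with 1.74 Å for C6-C7 (bond order 0.91), 1.71 Å for C3-C2 (0.91). The point at 97% of that stretch is not the path's end: its energy stands 13.6 kcal/mol above the minimum at the product end of the path. The calculation gives a reaction energy of -62.1 kcal/mol between the minima at the two ends of the path, in electronic energy at B3LYP-D3(BJ)/def2-SVP in the gas phase.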